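The question: when `O=[C:3]1[CH2:5][CH:8]=[C:7](Oc2ccccc2)[CH2:4][O:2]1` splits into carbon dioxide and the diene `C=CC(=C)Oc1ccccc1`, which bonds change, in what sequence, and how high is the barrier?

C3 carries the carbonyl oxygen and is bonded to the ring oxygen O2 and to the methylene carbon C5. C4 is a second methylene carbon and sits between O2 and C7. C7 carries the phenoxy group and is doubly bonded to C8, and C8 links to C5. The phenoxy group therefore stands next to C4 on one side and next to C8 on the other. The ring, read around, holds six atoms: O2, C3, C5, C8, C7 and C4. The phenyl ring of the phenoxy group stands outside this ring.

The step drawn here, read from left to right, is a retro-hetero-Diels-Alder loss of carbon dioxide from a 3,6-dihydro-2-pyranone to a diene.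

Two bonds break: C5-C3 and C4-O2. C5-C8 rises to a double bond, C7-C4 rises to a double bond and O2-C3 rises to a double bond, while C8-C7 drops to a single bond. Read across the arrow, C3 leaves with its two oxygens as `O=C=O`. C4, C7, C8 and C5 stay joined as a chain of four carbons, with C4 and C5 as its two ends and the phenoxy group on the inner carbon C7.

From these structures, the forecaster reasoned that six electrons would reorganize in a cyclic array, and it expected a single stage with no intermediate. The forecaster judged that C4-O2 should be the weaker of the two breaking bonds. The forecaster mistakenly pictured positive character at C4 spreading onto C7 and onto the lone pairs of the phenoxy oxygen; C7 is the middle carbon of the allyl unit, and such a charge spreads onto C8 instead. It pictured negative character spreading over the two oxygens on C3 as O2 departs. The forecaster concluded that C4-O2 should change earlier than C5-C3. The forecaster thought that the release of a stable small molecule and the gain of conjugation should leave the energy change close to neutral. It inferred that the transition state should sit roughly midway along the path. Following its mistaken picture of the charge at C4, the forecaster expected the phenoxy group to lower the barrier somewhat by stabilizing a polarized transition state.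

Now the path, followed from the reactant end. What follows is electronic energy at B3LYP-D3(BJ)/def2-SVP in the gas phase wherever nothing else is named, with each barrier counted from the minimum at the reactant end of the path. By bond order is meant the Wiberg bond order in the IAO basis. The two bonds to watch are the two that break.

Where do C5-C3 and C4-O2 stand near the start of the stretch? 4% into the stretch of the path in which the bonds change, the electronic energy at B3LYP-D3(BJ)/def2-SVP in the gas phase stands at 16.0 kcal/mol above the minimum at the reactant end of the path; C5-C3 is 1.53 Å long (bond order 0.94), C4-O2 is 1.64 Å long (0.84).

Where does the transition state lie? The transition state lies at 51% of the stretch of the path in which the bonds change. How do the two breaking bonds look at that place? 51% into the stretch of the path in which the bonds change, the electronic energy at B3LYP-D3(BJ)/def2-SVP in the gas phase stands at 42.6 kcal/mol above the minimum at the reactant end of the path; C5-C3 is 1.77 Å long (bond order 0.61), C4-O2 is 2.17 Å long (0.30). The blind forecast that the transition state would be central holds: judged by how far the bond changes have come, the transition state is central.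

Its height comes next. The calculation finds a barrier in electronic energy above the minimum at the reactant end of the path at B3LYP-D3(BJ)/def2-SVP in the gas phase that comes to 42.6 kcal/mol. Alongside it stands a barrier in electronic energy above the minimum at the reactant end of the path at ωB97M-V/def2-TZVP//B3LYP-D3(BJ)/def2-SVP in the gas phase that comes to 48.4 kcal/mol. The blind forecast of 37.0 kcal/mol for the barrier in electronic energy above the minimum at the reactant end of the path at B3LYP-D3(BJ)/def2-SVP in the gas phase came out 5.6 kcal/mol too low.

Now the sequence of the two breaking bonds. C4-O2 reaches half of its change at 41% of the stretch of the path in which the bonds change, and C5-C3 reaches half of its change at 59% of that stretch. At the transition state, C4-O2 is further along than C5-C3. The blind forecast that C4-O2 would change before C5-C3 along the path holds: along the path C5-C3 lags behind C4-O2.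

As for the shape of the path, the forecast that the path would run in one stage holds: the path has a single stage.

Near the far end of the stretch, the same two bonds are the ones to look at. 96% into the stretch of the path in which the bonds change, the electronic energy at B3LYP-D3(BJ)/def2-SVP in the gas phase stands at 20.2 kcal/mol above the minimum at the reactant end of the path; C5-C3 is 2.32 Å long (bond order 0.09), C4-O2 is 2.45 Å long (0.02).

At 96% of that stretch the path is not yet at its end: the energy there lies 22.7 kcal/mol above the minimum at the product end of the path. The step has a reaction energy of -2.5 kcal/mol in electronic energy between the minima at the two ends of the path at B3LYP-D3(BJ)/def2-SVP in the gas phase.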